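Two bonds have to be made in `C[C:1](=[CH2:2])[C:7](F)=[CH2:4].COC(OC)[CH:5]=[O:8]>>COC(OC)[C@H:5]1[CH2:2][C:1](C)=[C:7](F)[CH2:4][O:8]1`: C2-C5 and C4-O8. What else has to change for that? C2-C1, C7-C4 and C5-O8 each drop to a single bond, and C1-C7 rises to a double bond. C5 carries the dimethoxymethyl group, C1 the methyl group and C7 the fluorine; C2, C1, C7, C4, O8 and C5 make up the six-membered ring of the product. The step drawn here, read from left to right, is a hetero-Diels-Alder reaction of a diene with a heterodienophile.

Where does the geometry come from? The saddle point and the minima on both sides were optimised at B3LYP-D3(BJ)/def2-SVP, and every other level here is a single point on those geometries. At the saddle point the reacting atoms form a ring of six atoms, and the transition state is endo. What remains open? How high is the barrier, how far does the number differ from level to level, and what does the reaction energy come to at each?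

The level is B3LYP-D3(BJ)/def2-SVP in the gas phase, the energies are given in electronic energy and a barrier is counted from the separated molecules, unless something else is named. A sceptic asks about the change of level ahead of any height. The opening change keeps the basis set and exchanges the functional. Going from B3LYP-D3(BJ)/def2-SVP to ωB97X-D/def2-SVP//B3LYP-D3(BJ)/def2-SVP, in electronic energy in the gas phase, raises the barrier, counted from the separated molecules, by 3.0 kcal/mol. The next change keeps that functional and takes another basis set. Going from B3LYP-D3(BJ)/def2-SVP to ωB97X-D/6-311+G(d,p)//B3LYP-D3(BJ)/def2-SVP, in electronic energy in the gas phase, raises the barrier, counted from the separated molecules, by 5.5 kcal/mol. Two further functionals remain, and they share one basis set. For one of them, going from B3LYP-D3(BJ)/def2-SVP to PBE0-D3(BJ)/def2-TZVP//B3LYP-D3(BJ)/def2-SVP, in electronic energy in the gas phase, raises the barrier, counted from the separated molecules, by 1.8 kcal/mol. For the other, going from B3LYP-D3(BJ)/def2-SVP to M06-2X/def2-TZVP//B3LYP-D3(BJ)/def2-SVP, in electronic energy in the gas phase, raises the barrier, counted from the separated molecules, by 7.1 kcal/mol.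

What, then, is the height itself at each level? The geometry's own level assigns the step a barrier that comes to 15.9 kcal/mol in electronic energy above the separated molecules at B3LYP-D3(BJ)/def2-SVP in the gas phase. Next stands a barrier that comes to 18.9 kcal/mol in electronic energy above the separated molecules at ωB97X-D/def2-SVP//B3LYP-D3(BJ)/def2-SVP in the gas phase. With the other basis set comes a barrier that comes to 21.4 kcal/mol in electronic energy above the separated molecules at ωB97X-D/6-311+G(d,p)//B3LYP-D3(BJ)/def2-SVP in the gas phase. The step then shows a barrier that comes to 17.7 kcal/mol in electronic energy above the separated molecules at PBE0-D3(BJ)/def2-TZVP//B3LYP-D3(BJ)/def2-SVP in the gas phase. The remaining level gives it a barrier that comes to 23.0 kcal/mol in electronic energy above the separated molecules at M06-2X/def2-TZVP//B3LYP-D3(BJ)/def2-SVP in the gas phase.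

And what separates the two ends of the step? Taking the levels in the same order, the calculation opens with a reaction energy that comes to -31.5 kcal/mol in electronic energy between the separate, relaxed molecules of the two sides at B3LYP-D3(BJ)/def2-SVP in the gas phase. Next stands a reaction energy that comes to -37.1 kcal/mol in electronic energy between the separate, relaxed molecules of the two sides at ωB97X-D/def2-SVP//B3LYP-D3(BJ)/def2-SVP in the gas phase. With the other basis set comes a reaction energy that comes to -30.2 kcal/mol in electronic energy between the separate, relaxed molecules of the two sides at ωB97X-D/6-311+G(d,p)//B3LYP-D3(BJ)/def2-SVP in the gas phase. The step then shows a reaction energy that comes to -33.4 kcal/mol in electronic energy between the separate, relaxed molecules of the two sides at PBE0-D3(BJ)/def2-TZVP//B3LYP-D3(BJ)/def2-SVP in the gas phase. The remaining level gives it a reaction energy that comes to -30.7 kcal/mol in electronic energy between the separate, relaxed molecules of the two sides at M06-2X/def2-TZVP//B3LYP-D3(BJ)/def2-SVP in the gas phase.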